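Start with what sits where in the reaction `C[C@:6]1([CH:3]=O)[CH:7]=[CH:1][CH:9]=[C:4]1c1ccoc1>>C[C:6]1=[C:4](c2ccoc2)[CH:9]=[CH:1][C@@H:7]1[CH:3]=O`. On C6 you find a methyl group and a formyl group, whose carbon is C3, and those two complete the four carbon neighbours of C6. On one side of C6 stands C4, which bears a furan ring, attached through a carbon that has no bond to the ring oxygen. On the other side stands C7, which bears one hydrogen.

The step drawn here, read from left to right, is a [1,5]-sigmatropic shift of an acyl group around a cyclopentadiene ring.

What does the reactant look like as a whole? Its ring has five carbons, running C6, C7, C1, C9, C4 and closing back on C6. Two double bonds stand in that ring, C7-C1 and C9-C4, with the single bond C1-C9 between them. C6 is the one ring atom outside the diene, and it is a stereocentre as drawn.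

Which bonds change? C3-C6 breaks and C3-C7 forms: one bond is lost and one is made, and C3 keeps its oxygen and its hydrogen. And the ring itself? C6-C4 rises to a double bond and C1-C9 rises to a double bond. C7-C1 drops to a single bond, and C9-C4 drops to a single bond.

What is new in the product, `C[C:6]1=[C:4](c2ccoc2)[CH:9]=[CH:1][C@@H:7]1[CH:3]=O`? Its diene now runs C6, C4, C9, C1, and C7 is the ring atom outside it. C7 bears the formyl group and its hydrogen and is now the stereocentre as drawn, while C6 bears the methyl group and C4 bears the furan ring.

In this class one molecule passes through the saddle point; level, geometries and harmonic frequencies: B3LYP-D3(BJ)/def2-SVP, gas phase; both barriers count from the reactant at its lowest located minimum. Vibrations keep half a quantum each even at absolute zero: the zero-point energy; its change on the way to the saddle point goes into the barrier. The barrier goes from 16.5 kcal/mol in electronic energy to 15.5 kcal/mol with zero-point energy: by -1.0 kcal/mol. In the 145 reactions counted for this class the median correction is -1.0 kcal/mol, four in five from -1.5 kcal/mol to -0.8 kcal/mol. Taking 1.0 kcal/mol off the electronic barrier of each of these reactions gave the one with zero-point energy to within 0.5 kcal/mol in at least four cases in five: the margin to keep. For this reaction the median correction gives 15.5 kcal/mol, the computed barrier 15.5 kcal/mol: a gap of 0.0 kcal/mol, inside the margin.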